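`CN(C)[C:9](=[CH2:7])[NH:2][CH:6](O)[CH3:4]`

I start with the ring. Six atoms carry every change: H4, C4, C6, N2, C9 and C7. I trace them in the reactant `CN(C)[C:9](=[CH2:7])[NH:2][CH:6](O)[CH3:4]`. H4 hangs on C4, the methyl carbon. C4 is bonded to C6, the carbon that bears the hydroxyl group. C6 is bonded to N2. N2 is bonded to C9, which also carries the dimethylamino group. C9 is double-bonded to C7, a terminal methylene carbon. The loop stays open between C7 and H4.

Now the products, `O[CH:6]=[CH2:4]` and `[H]/[N:2]=[C:9](\N(C)C)[CH3:7]`. I go bond by bond. C7-H4 forms. C4-H4 breaks. C6-N2 breaks, and that cut makes two molecules out of one. C6-C4 rises to a double bond. N2-C9 rises to a double bond. C9-C7 drops to a single bond. That is the whole list: one bond forms, two break, three change their order.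

What is open? Where does the transition state lie on the path? Does the path have one stage or several? How does the hydrogen stand between its two carbons at the top? How high is the barrier?

I need conventions before any number. For energies: unless something else is named, an energy here is an electronic energy at B3LYP-D3(BJ)/def2-SVP in the gas phase, and a barrier is counted from the minimum at the reactant end of the path. For the bonds: bond orders are Wiberg bond orders in the IAO basis and charges are IAO charges.

I begin at the reactant end and look at three things: the gap between C7 and H4, the bond of H4 to C4, and the link from C6 to N2. In the calculation, at 2% of the stretch of the path in which the bonds change the electronic energy at B3LYP-D3(BJ)/def2-SVP in the gas phase is 16.2 kcal/mol above the minimum at the reactant end of the path, with C7-H4 at 2.01 Å (bond order 0.04), C4-H4 at 1.10 Å (0.91), C6-N2 at 1.58 Å (0.91).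

Next I want the top of the path. Its place is computed: the transition state comes at 51% of the stretch of the path in which the bonds change. There I look at the same three contacts again, with an eye on H4 between C4 and C7: at 51% of the stretch of the path in which the bonds change the electronic energy at B3LYP-D3(BJ)/def2-SVP in the gas phase is 45.7 kcal/mol above the minimum at the reactant end of the path, with C7-H4 at 1.43 Å (bond order 0.44), C4-H4 at 1.39 Å (0.47), C6-N2 at 2.03 Å (0.42). On the hydrogen itself, C4-H4 and C7-H4 are about equally far along at the transition state. As for the place of this structure between the two ends, judged by how far the bond changes have come, the transition state is central.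

How many stages? The path has a single stage.

I also want to see where each bond passes its midpoint. For the hydrogen's two bonds, C4-H4 reaches half of its change at 51% of the stretch of the path in which the bonds change, and C7-H4 reaches half of its change at 52% of that stretch. For the bond that splits the molecule, C6-N2 reaches half of its change at 46% of that stretch.

Now the height. The optimised saddle point gives a barrier in electronic energy above the minimum at the reactant end of the path at B3LYP-D3(BJ)/def2-SVP in the gas phase that comes to 45.7 kcal/mol. A single-point energy on the same geometries gives a barrier in electronic energy above the minimum at the reactant end of the path at ωB97M-V/def2-TZVP//B3LYP-D3(BJ)/def2-SVP in the gas phase that comes to 51.9 kcal/mol.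

I finish at the product end, where I check the former H4 on C7 and the distance between the two fragments at C6 and N2: at 99% of the stretch of the path in which the bonds change the electronic energy at B3LYP-D3(BJ)/def2-SVP in the gas phase is 22.2 kcal/mol above the minimum at the reactant end of the path, with C7-H4 at 1.10 Å (bond order 0.90), C4-H4 at 2.06 Å (0.04), C6-N2 at 2.41 Å (0.06).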